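Which bonds have to be made and broken in `COC[C@@H:2]1[C:5](=O)[C:6](C)=[C:7]1C>>COC/[CH:2]=[C:7](/C)[C:6](C)=[C:5]=O`? The labels name them: C5-C2, C5-C6, C7-C2 and C6-C7.

As drawn, from left to right, this step is an electrocyclic ring opening of a cyclobutenone to a vinylketene.

What is the reactant? It is `COC[C@@H:2]1[C:5](=O)[C:6](C)=[C:7]1C`, a cyclobutenone with one four-membered ring of carbon atoms. The ring runs through C2, C5, C6 and C7. C5 is the ketone carbon, doubly bonded to its oxygen and singly bonded to C2 and C6. C6 and C7 share the double bond of the ring. C2 is the saturated member of the ring, singly bonded to C5 and C7, and it is a stereocentre as drawn.

What is the product? It is `COC/[CH:2]=[C:7](/C)[C:6](C)=[C:5]=O`, a vinylketene, an open chain. The labelled carbons run in the order C2, C7, C6, C5. C2 and C7 share a double bond, C6 and C5 share a double bond, and C5 keeps its double bond to oxygen. C6 and C7 are singly bonded in the middle of the chain. The double bond between C2 and C7 is drawn with a defined geometry, and C2 is a stereocentre no longer.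

What change does each bond undergo? C5-C2 breaks, and with it the ring is lost. C5-C6 rises to a double bond. C7-C2 rises to a double bond. C6-C7 drops to a single bond. The carbon-oxygen bond on C5 is drawn double on both sides of the reaction. No bond forms between atoms that were apart in the reactant: every change lies on the bonds of the ring.

What do the reacting atoms carry? C2 carries the methoxymethyl group and one hydrogen, on both sides of the reaction. The oxygen of that group is an ether oxygen, one carbon removed from C2. C7 carries a methyl group, and C6 carries a methyl group as well. C5 carries no carbon substituent beyond its neighbours in the ring, and its one further partner is the oxygen. So the two ends of the bond that breaks differ as drawn: C2 bears the methoxymethyl group, C5 the oxygen. The two ends of the double bond of the ring bear a methyl group each.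

How far a bond has come means the share that it has made of its change in Wiberg bond order between the path's two ends; energies are electronic, at B3LYP-D3(BJ)/def2-SVP, in the gas phase, counted from the minimum at the reactant end of the path. 26.6 kcal/mol up to the saddle point, +4.4 kcal/mol from end to end of the path. At the saddle point C5-C2 measures 2.14 Å (bond order 0.39).

At the saddle point the breaking bond has come 60% of its way; its class, 632 steps computed alike, has a median of 59%, with eight of ten from 56% to 63%: this step lies inside that span. Halved at the median of their reaction energies, -1.5 kcal/mol, these steps show a median of 58% at the saddle points of the half with the lower reaction energies and of 60% in the other half: in this class the bonds have come less far at the saddle points of the steps with the lower reaction energies; this step is of the half with the higher reaction energies. Beside two other classes computed alike, from the most downhill on, each with its median reaction energy and the median of how far the bonds have come at its saddle points: a 1,3-dipolar cycloaddition of an azomethine imine to an alkene, 120 steps: -37.5 kcal/mol, 31%; a [2+2] cycloaddition of two ketenes to a cyclobutane-1,3-dione, 68 steps: -27.8 kcal/mol, 39%; this step's class, 632 steps: -1.5 kcal/mol, 59%. Within 4 points of the median of this step's class: there lie eight of ten or more of its steps, and so much a next step of the class has to allow for; less far the lower that next step's reaction energy.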